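`COC(=O)[c:7]1c(=O)o[cH:5][cH:9][cH:3]1.COC(=O)O[CH:1]=[CH2:4]`

Two bonds have to be made, C7-C4 and C5-C1, and you find them in this reaction: `COC(=O)[c:7]1c(=O)o[cH:5][cH:9][cH:3]1.COC(=O)O[CH:1]=[CH2:4]>>COC(=O)O[C@H:1]1[C@H:5]2OC(=O)[C@:7](C(=O)OC)([CH:3]=[CH:9]2)[CH2:4]1`. The step drawn here, read from left to right, is a Diels-Alder reaction of a 2-pyrone with an alkene.

What is the first molecule? It is `COC(=O)[c:7]1[cH:3][cH:9][cH:5]oc1=O`, a six-membered ring of five carbons and one oxygen. The ring oxygen links C5 to the ring carbonyl carbon, and that carbonyl carbon is joined to C7. C7 also carries a methyl ester group, while C5, C9 and C3 each carry one hydrogen. Write the ring with localised bonds and you get C7-C3 and C9-C5 as double bonds, with the single bond C3-C9 between them. So the chain of C7, C3, C9 and C5 is the diene, with C7 and C5 at its ends.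

And the partner? It is `[CH2:4]=[CH:1]OC(=O)OC`, the alkene. C1 holds one hydrogen and the oxygen of a methyl carbonate group, and C4 is a methylene end.

What has to be broken? No bond is lost outright, and no atom leaves. C7-C3 drops to a single bond, C9-C5 drops to a single bond, and C4-C1 drops to a single bond. C3-C9 rises to a double bond.

How do the ends pair up? C7, the diene end with the ester group, bonds to the methylene carbon C4. C5, the diene end with the ring oxygen, bonds to C1, the carbon with the carbonate oxygen.

The product is `COC(=O)O[C@@H:1]1[CH2:4][C@@:7]2(C(=O)OC)[CH:3]=[CH:9][C@@H:5]1OC2=O`. Its new six-membered carbon ring runs through C7, C4, C1, C5, C9 and C3, and the ring oxygen and carbonyl carbon now form a bridge from C5 to C7. C7 bears four carbons, and C1 keeps its carbonate oxygen.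

The geometries come from B3LYP-D3(BJ)/def2-SVP; the barriers, electronic energies in the gas phase, count from the separated molecules. The barrier of this step: 16.9 kcal/mol at B3LYP-D3(BJ)/def2-SVP; 23.1 kcal/mol at B3LYP-D3(BJ)/def2-TZVP; the move, +6.2 kcal/mol. For that change the class's median is +4.9 kcal/mol over 31 steps computed alike; eight of ten lie between +4.1 kcal/mol and +6.2 kcal/mol; this step lies at the upper edge of that span. A next step of this class computed alike: its barrier at B3LYP-D3(BJ)/def2-SVP plus the class's median, give or take 1.3 kcal/mol, is what to expect at B3LYP-D3(BJ)/def2-TZVP: it held in eight of ten or more of these steps. For this step the sum is 21.8 kcal/mol and the barrier at B3LYP-D3(BJ)/def2-TZVP 23.1 kcal/mol: 1.3 kcal/mol apart, within the allowance.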